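On the left of `Clc1ccccc1CC[S@H+:7][SiH2-:4]>>Clc1ccccc1CC[S:7][SiH3:4]`, S7 bears three groups: H7, the silicon atom Si4, and a chain of two methylene groups that ends on a benzene ring. As drawn, from left to right, this step is a shift of a hydrogen from sulfur to silicon in the Lewis adduct of a silylene with a single thiol molecule, the second half of the insertion into the S-H bond, computed in the gas phase. The reactant is a single molecule that carries two formal charges, plus on S7 and minus on Si4. Si4 has three bonds as drawn, one to S7 and two to its own hydrogens. The three different groups on S7 make it a stereocentre, and the drawing specifies its configuration. On the six-membered ring, chlorine stands on the carbon ortho to the carbon that carries the chain. The product is a neutral sulfide with no formal charge on either reacting atom. In it, S7 has two bonds, one to the chain and one to Si4, and the drawing gives S7 no stereo descriptor. Si4 has four bonds: one to S7 and three to hydrogens, the former H7 among them, which makes it a silyl group. One bond is new on the product side: Si4-H7 forms. One bond is gone: S7-H7 breaks. The energies are electronic, in the gas phase; the geometries come from B3LYP-D3(BJ)/def2-SVP and stay the same at both levels; each reaction energy is taken between the reactant and the product, each at its lowest located minimum. For this step the calculation gives a reaction energy of -42.5 kcal/mol at B3LYP-D3(BJ)/def2-SVP and of -43.9 kcal/mol at ωB97M-V/def2-TZVP: the reaction energy shifts by -1.4 kcal/mol. Over 141 counted steps of this class, the shift has its median at -1.7 kcal/mol; -2.5 kcal/mol to -0.9 kcal/mol holds eight of ten; this step is among those counted and lies inside that span. As to a further step of the class, its reaction energy at B3LYP-D3(BJ)/def2-SVP less 1.7 kcal/mol stands for the one at ωB97M-V/def2-TZVP, with a margin of 0.8 kcal/mol, that span's farthest reach from its median; the margin tells how well the one level can stand in for the other in this class, not how accurate either is. On this step: -42.5 kcal/mol less 1.7 kcal/mol gives -44.2 kcal/mol; the value computed at ωB97M-V/def2-TZVP is -43.9 kcal/mol; the difference, 0.3 kcal/mol, is inside the margin; without the median shift the two values lie 1.4 kcal/mol apart.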